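`C[C@]1(C2CC2)C[C@@H:3]2[N:4]=[N:9][C@H:6]1[CH:8]=[N:5]2`

Two bonds have to be broken in this molecule: C6-N9 and N4-C3 break. Nothing has to be made between atoms that start out unbonded; the rest of the change is a reshuffling of bond orders among atoms already joined. The whole reaction, with its labels, is `C[C@]1(C2CC2)C[C@@H:3]2[N:4]=[N:9][C@H:6]1[CH:8]=[N:5]2>>C[C@]1(C2CC2)C[CH:3]=[N:5][CH:8]=[CH:6]1.[N:9]#[N:4]`.

The starting material is `C[C@]1(C2CC2)C[C@@H:3]2[N:4]=[N:9][C@H:6]1[CH:8]=[N:5]2`. I read it as a cage with two bridgehead carbons, C3 and C6, each carrying one hydrogen, and three bridges of two atoms strung between them. One bridge is the pair of nitrogens N4 and N9, double-bonded to each other, with N4 on C3 and N9 on C6. The second is C8 and N5, also double-bonded, with C8 on C6 and N5 on C3. The third is all carbon: a methylene on C3 and a quaternary carbon on C6. Any two of the bridges close a six-membered ring.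

The substituents are all in one place. The quaternary carbon holds a methyl group and a cyclopropyl group, and it is the direct neighbour of C6. C3 has the methylene as its neighbour, and C8 carries one hydrogen.

The N9-N4 bond rises to a triple bond, and the nitrogen bridge leaves as dinitrogen, `N#N`. In the ring left behind, C6-C8 rises to a double bond, C3-N5 rises to a double bond, and N5-C8 drops to a single bond.

The product is `C[C@@]1(C2CC2)[CH:6]=[CH:8][N:5]=[CH:3]C1`, a six-membered ring with N5 as its one nitrogen. Reading round from C3, the ring atoms are N5, C8, C6, the quaternary carbon and the methylene, which closes back onto C3. The methyl and cyclopropyl groups stay on the quaternary carbon, now next to the C6 end of the new carbon-carbon double bond. The methylene stands between that carbon and C3.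

This reaction's class has a card, which rests on 40 reactions of our own computing; each is, as drawn, a retro-Diels-Alder loss of dinitrogen from the bicyclic adduct of an azine and an alkene, and has a path that joins its two ends; all of them start from the adduct of a 1,2,4-triazine and a 1,1-disubstituted alkene. Energies are electronic energies at ωB97M-V/def2-TZVP//B3LYP-D3(BJ)/def2-SVP in the gas phase; a barrier counts from the minimum at the reactant end of the path. The card's barriers have a median of 10.2 kcal/mol; eight of ten lie between 9.3 kcal/mol and 11.2 kcal/mol. How far such an estimate carries, the members show: left out in turn and given the median of the others, they are missed by 0.7 kcal/mol on the mean; for 100% of them the estimate lies within two kcal/mol. The card's estimate for this reaction, made without it, comes to 10.2 kcal/mol. The calculation gives a barrier of 10.4 kcal/mol. This barrier lies inside the span in which eight of ten of the card's barriers lie. The estimate missed by 0.2 kcal/mol, too low; that is smaller than the card's mean error of 0.7 kcal/mol. At the saddle point, C6-N9 measures 1.80 Å to 1.87 Å in eight of ten of the card's reactions, 1.82 Å by the card's estimate and 1.87 Å in the calculation; N4-C3 measures 1.77 Å to 1.84 Å in eight of ten of the card's reactions, 1.82 Å by the card's estimate and 1.78 Å in the calculation. By how far its bonds have changed, this is an early transition state.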